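Question: for the addition of `Fc1ccc([C:4]#[N+:7][O-:3])cc1` to `C/[CH:9]=[CH:6]/Br`, giving `C[C@@H:9]1[C:4](c2ccc(F)cc2)=[N:7][O:3][C@H:6]1Br`, which bonds change, in what sequence do the two new bonds develop along the path, where does the transition state lie, and how high is the barrier?

Answer. Two bonds have to be made. C4-C9 forms between the carbon that carries the fluorophenyl ring and the alkene carbon that carries the methyl group. O3-C6 forms between the terminal oxygen and the alkene carbon that carries bromine. As drawn, no bond is broken outright. C4-N7 drops to a double bond, and C9-C6 drops to a single bond. The atoms C4, N7 and O3 of one partner and C9 and C6 of the other make up the set of reacting atoms, and the product as drawn holds a ring of five atoms built from them. The methyl group and the bromine stand on neighbouring ring carbons in the product, each on a stereocentre.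

Three things are open. Do the two new bonds develop at one pace, or does one of them trail? Where on the path is the top of the energy profile? How high is it?

Two conventions are needed for what comes next. On the bonding side, the bond orders are of Wiberg's kind, in the IAO basis and the charges are IAO charges. On the energy side, energies are given in electronic energy at B3LYP-D3(BJ)/def2-SVP in the gas phase, unless something else is named, and a barrier is counted from the complex of the two partners.

The place to start is the reactant end of the path, and the things to look at there are the two gaps that must close, carbon to carbon and oxygen to carbon. In the calculation, at 1% of the stretch of the path in which the bonds change the electronic energy at B3LYP-D3(BJ)/def2-SVP in the gas phase is 12.5 kcal/mol above the complex of the two partners, with C4-C9 at 2.55 Å (bond order 0.06), O3-C6 at 2.63 Å (0.05).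

Next comes the top of the profile. Its position is a computed result: the transition state lies at 31% of the stretch of the path in which the bonds change. The saddle point stands for a 19.2 kcal/mol barrier in electronic energy above the complex of the two partners at B3LYP-D3(BJ)/def2-SVP in the gas phase. A second level applied to the same geometries yields a 22.0 kcal/mol barrier in electronic energy above the complex of the two partners at ωB97M-V/def2-TZVP//B3LYP-D3(BJ)/def2-SVP in the gas phase.

Beyond the top, the matter to follow is the sequence of the two closing contacts. As for that sequence, along the path O3-C6 lags behind C4-C9. Each bond has its own midpoint on the path. For the carbon-carbon contact, C4-C9 is half changed at 41% of the stretch of the path in which the bonds change. For the oxygen-carbon contact, O3-C6 is half changed at 58% of that stretch.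

What remains is the product end, where the ring stands closed in the drawn structure. The quantities to read there are again the two new bonds, their lengths and bond orders, and the energy of the system. Close to the end of the path, at 96% of the stretch of the path in which the bonds change the electronic energy at B3LYP-D3(BJ)/def2-SVP in the gas phase is 28.9 kcal/mol below the complex of the two partners, with C4-C9 at 1.56 Å (bond order 0.96), O3-C6 at 1.57 Å (0.89).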